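What sits on the reacting atoms? That much needs no calculation, only the drawing: `C[C:2]([CH:1]=[CH2:7])=[CH2:8].CC/[CH:4]=[N:5]/C>>CC[C@@H:4]1[CH2:7][CH:1]=[C:2](C)[CH2:8][N:5]1C`. The diene `[CH2:7]=[CH:1][C:2](=[CH2:8])C` is the same in all four members. Its one methyl group sits on C2, an inner carbon, and its two ends are C7 and C8, with C7 attached to C1 and C8 attached to C2. The partner is an imine with a methyl group on N5, and C4 carries a hydrogen and one other group. That group alone varies. The imine is `CC/C=N/C` in the ethyl member, `C/N=C/c1ccncc1` in the 4-pyridyl member, `C/N=C/C1OCCO1` in the 1,3-dioxolan-2-yl member and `C/N=C/C1CC1` in the cyclopropyl member.

Which bonds must change? In every member two bonds form, C7-C4 and C8-N5, and the atoms C4, C7, C1, C2, C8 and N5 close into a ring of six. In the drawn product C1-C2 rises to a double bond, while C7-C1, C2-C8 and C4-N5 each drops to a single bond. The variation sits directly on C4, one of the atoms that take up a new bond, and it touches neither N5 nor the diene.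

How do the four groups sort as drawn? In three of them the atom on C4 is a saturated carbon: a methylene in the ethyl member, a carbon of a three-membered ring in the cyclopropyl member, and in the 1,3-dioxolan-2-yl member a carbon of a five-membered ring that carries two oxygens. The 4-pyridyl member stands apart: its atom on C4 belongs to a six-membered ring with alternating double bonds and a nitrogen across the ring from the point of attachment.

What could one say from this alone? The forecaster reasoned that the diene would give up electrons to the imine and that the barrier would fall as the imine became a better acceptor. The 4-pyridyl group should pull density from C4 and extend conjugation with the imine, and it should give the lowest barrier. The forecaster thought that the acetal carbon of the 1,3-dioxolan-2-yl group could withdraw density through its two oxygens and expected it second. The ethyl group would push the other way as a simple donor and should come third. The forecaster judged that the cyclopropyl group would be a stronger donor still and expected the highest barrier there.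

Numbers can test that, once it is agreed what they count. Unless something else is named, barriers are counted from the separated molecules and given in electronic energy, in the gas phase, at ωB97M-V/def2-TZVP//B3LYP-D3(BJ)/def2-SVP. The blind forecast that the barriers would rise in the order the 4-pyridyl member, the 1,3-dioxolan-2-yl member, the ethyl member and the cyclopropyl member does not hold: in rising order of the barrier in electronic energy above the separated molecules at ωB97M-V/def2-TZVP//B3LYP-D3(BJ)/def2-SVP in the gas phase: the 1,3-dioxolan-2-yl member, 22.8 kcal/mol; the 4-pyridyl member, 24.0 kcal/mol; the ethyl member, 26.4 kcal/mol, and the cyclopropyl member, 27.2 kcal/mol, about the same. The whole spread comes to a range of 4.4 kcal/mol between the lowest and the highest value of the barrier in electronic energy above the separated molecules at ωB97M-V/def2-TZVP//B3LYP-D3(BJ)/def2-SVP in the gas phase in the series.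

Does anything else change from member to member along with those barriers? One candidate is the energy of the whole step, from the separate molecules to the ring. In rising order of the reaction energy in electronic energy between the separate, relaxed molecules of the two sides at ωB97M-V/def2-TZVP//B3LYP-D3(BJ)/def2-SVP in the gas phase: the 1,3-dioxolan-2-yl member, -35.1 kcal/mol; the 4-pyridyl member, -33.3 kcal/mol, and the cyclopropyl member, -33.0 kcal/mol, and the ethyl member, -32.4 kcal/mol, about the same.

A second candidate lies in the bonds themselves, at the saddle point. For these numbers, the bond orders are of Wiberg's kind, in the IAO basis, at B3LYP-D3(BJ)/def2-SVP. How far along is that saddle point at all? The transition state is early in all four members. Does that one word hide differences between the members? On average the two forming bonds stand at 40% of their change in bond order at the transition state of the ethyl member, and on average the two forming bonds stand at 37% of their change in bond order at the transition state of the 4-pyridyl member. On average the two forming bonds stand at 38% of their change in bond order at the transition state of the 1,3-dioxolan-2-yl member, and on average the two forming bonds stand at 39% of their change in bond order at the transition state of the cyclopropyl member.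

Each new bond deserves its own look. Take C8-N5, which joins a diene end to nitrogen. In rising order of the share of its change in bond order that C8-N5 has made at the transition state: the 1,3-dioxolan-2-yl member, 41%, and the ethyl member, 46%, about the same; the cyclopropyl member, 53%, and the 4-pyridyl member, 54%, about the same. Does the share of C8-N5 go along with the barrier? Among the four members, in two of the three pairs that differ in both, the lower barrier in electronic energy above the separated molecules at ωB97M-V/def2-TZVP//B3LYP-D3(BJ)/def2-SVP in the gas phase goes with the smaller share of its change in bond order that C8-N5 has made at the transition state, in the other one with the larger: the two do not go one way together; in two further pairs the barrier differs though that share does not. Now C7-C4, the new bond between two carbons. C7-C4 has covered 34% of the way to its product bond order at the transition state of the ethyl member, and C7-C4 has covered 20% of the way to its product bond order at the transition state of the 4-pyridyl member. C7-C4 has covered 36% of the way to its product bond order at the transition state of the 1,3-dioxolan-2-yl member, and C7-C4 has covered 25% of the way to its product bond order at the transition state of the cyclopropyl member. Does the share of C7-C4 go along with the barrier? Among the four members, in two of the three pairs that differ in both, the lower barrier in electronic energy above the separated molecules at ωB97M-V/def2-TZVP//B3LYP-D3(BJ)/def2-SVP in the gas phase goes with the larger share of its change in bond order that C7-C4 has made at the transition state, in the other one with the smaller: the two do not go one way together; in two further pairs the barrier differs though that share does not.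

How evenly do the two new bonds change in each member? In rising order of the synchronicity at the transition state: the 4-pyridyl member, 0.54; the cyclopropyl member, 0.65; the ethyl member, 0.85; the 1,3-dioxolan-2-yl member, 0.93. What of the 4-pyridyl and cyclopropyl members taken alone? At the transition state of the 4-pyridyl member, C8-N5 is further along than C7-C4. At the transition state of the cyclopropyl member, C7-C4 is less advanced than C8-N5.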